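`O=[c:6]1[o:3][n:5][c:9](-[c:4]2ccc(-c3cccnc3)nc2)[o:1]1`

The drawn reactant carries a carbonyl group on C6 and a pyridine ring, joined through C4, on C9: `O=[c:6]1[o:3][n:5][c:9](-[c:4]2ccc(-c3cccnc3)nc2)[o:1]1>>O=[C:6]=[O:3].c1cncc(-c2cc[c:4]([N:5]=[C:9]=[O:1])cn2)c1`. As drawn, from left to right, this step is a loss of carbon dioxide from a dioxazolone to an isocyanate (the Lossen type). The reactant contains a five-membered heterocycle of two oxygen atoms, one nitrogen atom and two carbon atoms. Its ring runs from C6 through O3, N5, C9 and O1 and back to C6. C6 thus stands between the ring oxygens O1 and O3, and it also bears the carbonyl oxygen outside the ring. N5 has a single bond to O3 and a double bond to C9, and it carries no substituent. C9 has three neighbours: N5, O1 and C4. C4 belongs to the pyridine ring, which bears a second pyridine ring at the carbon para to C4 and next to its own nitrogen. That second ring is attached through a carbon meta to its nitrogen, and none of its bonds changes. Three bonds break in the step: N5-O3, C6-O1 and C4-C9. One bond forms: C4-N5, so the pyridine ring passes from C9 to N5. C9-O1 rises to a double bond, and O3-C6 rises to a double bond. Neither product keeps the five-membered ring. The new carbon dioxide has C6 doubly bonded to O3 and to the former carbonyl oxygen. In the new isocyanate, N5 bears the pyridine ring at C4 and keeps its double bond to C9, and C9 has gained its double bond to O1. Electronic energies in the gas phase, barriers from the reactant at its lowest located minimum; both levels on geometries from B3LYP-D3(BJ)/def2-SVP. The barrier of this step: 41.9 kcal/mol at B3LYP-D3(BJ)/def2-SVP; 37.5 kcal/mol at B3LYP-D3(BJ)/def2-TZVP; the move, -4.4 kcal/mol. For that change the class's median is -3.9 kcal/mol over 132 steps computed alike; eight of ten lie between -4.5 kcal/mol and -3.1 kcal/mol; this step lies inside that span. What to allow for on a next step of this class computed alike: 0.8 kcal/mol around the barrier at B3LYP-D3(BJ)/def2-SVP with the class's median added, as in eight of ten or more of these steps. For this step too the sum came within the allowance: 38.0 kcal/mol, 0.5 kcal/mol from its barrier at B3LYP-D3(BJ)/def2-TZVP. On the same geometries the more reliable ωB97M-V/def2-TZVP gives this step a barrier of 44.6 kcal/mol.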